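What could the forecaster see, and what was hidden from it? It had the drawn structures, the bonds that change, the level and the medium, and it had no number of the calculation. The reaction in front of it is `CC[S:6]Cc1cccnc1.C[C:2](=[O:5])[O:4][OH:1]>>CC[S@:6](Cc1cccnc1)=[O:1].C[C:2]([OH:5])=[O:4]`. The step drawn here, read from left to right, is an oxidation of a sulfide or thiophene at sulfur by a peracid. The barrier is computed for the neutral sulfide and the neutral peracid in the gas phase, so it gives no rate, and this step alone does not show how a sulfide compares with its sulfoxide. Partner A is `CC[S:6]Cc1cccnc1`, which bears S6, and partner B is `C[C:2](=[O:5])[O:4][OH:1]`, which bears O1, C2, H1, O4 and O5.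

The structures alone settle a few things. S6 carries an ethyl group on one side and, on the other, a methylene group joined to a pyridine ring. In partner B, C2 carries a methyl group, the doubly bonded O5 and the singly bonded O4, and O4 is joined to O1, which bears H1. On the right of the arrow, O1 is doubly bonded to S6 and the former H1 sits on O5. Two bonds form, S6-O1 and H1-O5, and two break, O1-H1 and O1-O4. What the drawing leaves open is how high the barrier stands and how far each of these bonds has moved at the saddle point.

The forecaster judged that S6 would be a good nucleophile, and it judged that partner B would be a good oxidant. The forecaster reasoned that a weak oxygen-oxygen bond would be given up for a strong sulfur-oxygen bond, and it concluded that the transition state should come early. An early saddle point should leave S6-O1 still long. H1 should stay bonded to O1, with O1-H1 stretched slightly. The forecaster assumed that bringing two separate molecules together would cost free energy on top of the electronic barrier, and it inferred a value for the free-energy barrier from that.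

Each of these claims needs its own test. How far from O1 is S6 at the saddle point? The path ends with S6-O1 measuring 1.53 Å at the product end of the path, and the optimised structure at the saddle point has S6-O1 measuring 2.17 Å at the transition state. The forecast of 2.05 Å for S6-O1 is 0.12 Å shorter than the calculated value and counts as a hit.

Where is the proton at that moment? The path begins with O1-H1 measuring 0.99 Å at the reactant end of the path, and the saddle point has O1-H1 measuring 1.00 Å at the transition state. The forecast of 1.02 Å for O1-H1 is 0.02 Å longer than the calculated value and counts as a hit. And the bond that H1 is heading for? H1-O5 at the transition state, 1.70 Å, is longer than O1-H1, 1.00 Å, and the path ends with H1-O5 measuring 1.01 Å at the product end of the path. That leaves the peroxide link, where the path begins with O1-O4 measuring 1.43 Å at the reactant end of the path and the saddle point has O1-O4 measuring 1.81 Å at the transition state.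

To ask how far each bond has come, a shared measure is needed. The charges are IAO charges and the bond orders are of Wiberg's kind, in the IAO basis, at B3LYP-D3(BJ)/def2-SVP. At the saddle point the calculation has S6-O1 with a bond order of 0.43 at the transition state, O1-O4 with a bond order of 0.52 and O1-H1 with a bond order of 0.73. What of the two carbon-oxygen bonds around C2? The same structure has O4-C2 with a bond order of 1.33 and C2-O5 with a bond order of 1.57. As for progress, S6-O1 has made 37% of its change in bond order, and O1-O4 has made 46% of its change in bond order. On the proton's side, H1-O5 has made 12% of its change in bond order, and O1-H1 has made 4% of its change in bond order. On average the four forming and breaking bonds stand at 25% of their change in bond order. The blind forecast that the transition state would be early holds: the saddle point is early.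

Does anything stand between the two ends of the path? The path has a single stage. Within it, along the path S6-O1 changes before H1-O5, and along the path H1-O5 and O1-H1 change together.

How much charge crosses between the molecules? Partner A has given up 0.42 e of charge at the transition state, and partner B has taken up 0.42 e of charge at the transition state. Which pair of orbitals faces the narrower gap? The gap from the HOMO of partner A to the LUMO of partner B at B3LYP-D3(BJ)/def2-SVP, 5.7 eV, is smaller than the gap from the HOMO of partner B to the LUMO of partner A at B3LYP-D3(BJ)/def2-SVP, 6.8 eV.

Now the energies: what follows is free energy (low modes after Grimme, 1 atm) at PBE0-D3(BJ)/def2-TZVP on geometries from B3LYP-D3(BJ)/def2-SVP in the gas phase, with each barrier counted from the separated molecules, wherever nothing else is named. What does it cost to bend each partner into its shape at the saddle point? The electronic distortion energy of partner B at B3LYP-D3(BJ)/def2-SVP in the gas phase, 24.7 kcal/mol, is larger than that of partner A, 0.9 kcal/mol. Against that stands an electronic interaction energy of -23.0 kcal/mol between the two distorted partners at the transition state at B3LYP-D3(BJ)/def2-SVP in the gas phase. What separates the two sides of the arrow? The calculation arrives at a reaction energy of -45.2 kcal/mol at PBE0-D3(BJ)/def2-TZVP//B3LYP-D3(BJ)/def2-SVP in the gas phase, in free energy (low modes after Grimme, 1 atm), between the separate, relaxed molecules of the two sides.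

How high is the pass itself? In electronic energy, the computed value is a 2.7 kcal/mol barrier at B3LYP-D3(BJ)/def2-SVP in the gas phase, in electronic energy, above the separated molecules. Does a continuum medium move that figure? The barrier, counted from the separated molecules, falls by 1.7 kcal/mol on the way from the gas phase into a conductor-like polarizable continuum model of acetonitrile, at B3LYP-D3(BJ)/def2-SVP, in electronic energy. The barrier, counted from the separated molecules, moves by 0.0 kcal/mol on the way from the gas phase into the SMD (solvation model based on density) continuum model of acetonitrile, at B3LYP-D3(BJ)/def2-SVP, in electronic energy: the two values count as about the same. The barrier, counted from the separated molecules, moves by 0.8 kcal/mol on the way from the gas phase into the SMD (solvation model based on density) continuum model of toluene, at B3LYP-D3(BJ)/def2-SVP, in electronic energy: the two values count as about the same.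

How much does the free-energy answer depend on the method chosen? Level after level on the same structures (the saddle point and the minima on both sides, from B3LYP-D3(BJ)/def2-SVP), the barrier in free energy (low modes after Grimme, 1 atm) above the separated molecules in the gas phase reads 15.6 kcal/mol at B3LYP-D3(BJ)/def2-SVP, 21.6 kcal/mol at B3LYP/6-31G(d), 17.0 kcal/mol at B3LYP-D3(BJ)/def2-TZVP, 26.7 kcal/mol at ωB97X-D/def2-SVP and 21.6 kcal/mol at PBE0-D3(BJ)/def2-TZVP. The blind forecast of 22.0 kcal/mol for the barrier in free energy (low modes after Grimme, 1 atm) above the separated molecules at PBE0-D3(BJ)/def2-TZVP//B3LYP-D3(BJ)/def2-SVP in the gas phase lies 0.4 kcal/mol over the calculated value and counts as a hit.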